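The forecaster's first thought, looking at `C/[C:3]([N:7]=[C:8]=O)=[C:5](/C)O`, was that a chain of four atoms would fold up on itself. Let us draw what anyone can read off the board. C5 carries a hydroxyl and a methyl group and is doubly bonded to C3. C3 carries the other methyl group and the isocyanate nitrogen N7, and N7 is doubly bonded to C8, which holds the outer oxygen. In the product `C[C:3]1=[N:7][C:8](=O)[C:5]1(C)O` these four atoms make a four-membered ring. C5-C8 forms. C5-C3 drops to a single bond. C3-N7 rises to a double bond. N7-C8 drops to a single bond, and the outer carbon-oxygen double bond stays where it is.

Now the reasoning from the structures alone. The forecaster pictured a four-electron ring closure of the electrocyclic type, in which the two ends of the chain would twist to let their orbitals meet. The forecaster reasoned, mistakenly, that the hydroxyl and methyl groups should push electron density onto C5; an enol's hydroxyl in fact pushes it onto the far carbon, here C3. On that mistaken premise, it thought that C8 would take up that density readily, so the barrier should come out below that of a plain hydrocarbon closure. Against this, the forecaster argued that the small ring and the lost conjugation of the enol would make the closure cost energy. The forecaster concluded that the transition state should therefore look like the product, with the ring expected to be largely made and the new bond expected to be only moderately stretched.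

We turn to the calculation, geometry before energy. At the saddle point the calculation gives a C5-C8 distance of 2.02 Å at the transition state, and the path ends in a C5-C8 distance of 1.57 Å at the product end of the path. A word on terms: by bond order is meant the Wiberg bond order in the IAO basis, by charge the IAO charge, at B3LYP-D3(BJ)/def2-SVP. The ring atoms at the saddle point show C5-C8 with a bond order of 0.41 at the transition state and C5-C3 with a bond order of 1.24. Around the nitrogen we find C3-N7 with a bond order of 1.36 and N7-C8 with a bond order of 1.36. As a measure of the new bond, C5-C8 has covered 44% of the way to its product bond order. On the course of the path, the path has a single stage.

What do the charges at the two ends of the new bond look like? For C5 the calculation gives a charge of 0.20 e on C5 at the reactant end of the path and a charge of 0.11 e on C5 at the transition state. For C8 it gives a charge of 0.48 e on C8 at the reactant end of the path and a charge of 0.44 e on C8 at the transition state.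

Now we need energies, and a convention for them: barriers are counted from the minimum at the reactant end of the path; unless something else is named they are given in electronic energy, in the gas phase, at ωB97M-V/def2-TZVP//B3LYP-D3(BJ)/def2-SVP. The calculation gives a barrier of 39.6 kcal/mol in electronic energy above the minimum at the reactant end of the path at ωB97M-V/def2-TZVP//B3LYP-D3(BJ)/def2-SVP in the gas phase. Across the whole step it gives a reaction energy of 13.8 kcal/mol in electronic energy between the minima at the two ends of the path at ωB97M-V/def2-TZVP//B3LYP-D3(BJ)/def2-SVP in the gas phase.

We go through the items one at a time. On the length of the new bond, the blind forecast of 2.05 Å for C5-C8 at the transition state came out 0.03 Å too long, which counts as a hit. On where the saddle point lies along the path, the blind forecast that the transition state would be late does not hold: the transition state is central. On the height of the climb, the blind forecast of 30.0 kcal/mol for the barrier in electronic energy above the minimum at the reactant end of the path at ωB97M-V/def2-TZVP//B3LYP-D3(BJ)/def2-SVP in the gas phase came out 9.6 kcal/mol too low.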